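`C[C:3]1=[CH:6][C:2](=O)[C@@H:5]1c1ccco1`

Ring first, as drawn: both molecules have the same four-membered ring. C2 carries the carbonyl oxygen, C3 carries the methyl group, C6 carries one hydrogen, and C5 carries the group that varies. In the 2-furyl member, `C[C:3]1=[CH:6][C:2](=O)[C@@H:5]1c1ccco1`, the furan ring is bonded straight to C5. In the benzyl member, `C[C:3]1=[CH:6][C:2](=O)[C@H:5]1Cc1ccccc1`, a methylene group stands between C5 and the benzene ring. Nothing else differs.

The step, drawn for the 2-furyl member: `C[C:3]1=[CH:6][C:2](=O)[C@@H:5]1c1ccco1>>C/[C:3]([CH:6]=[C:2]=O)=[CH:5]/c1ccco1`. C2-C5 breaks, C3-C5 rises to a double bond, C2-C6 rises to a double bond, and C6-C3 drops to a single bond. The ring is gone at the end, and C2 sits in a chain with double bonds to both oxygen and C6. The varied group sits on C5, one end of the breaking bond.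

The forecaster pictured C5 becoming planar as the new double bond to C3 develops. The forecaster reasoned that a group directly on C5 should stabilise the transition state if it can conjugate with that double bond. It argued that the furan ring could overlap with the emerging double bond, and that the transition state would already enjoy part of the conjugation of the product. The forecaster thought that the methylene of the benzyl group would insulate its ring from C5. That group would then behave as a simple alkyl substituent. The forecaster concluded that the 2-furyl member would have the noticeably lower barrier.

Unless something else is named, an energy here is an electronic energy at ωB97M-V/def2-TZVP on geometries from B3LYP-D3(BJ)/def2-SVP in the gas phase, and a barrier is counted from the minimum at the reactant end of the path. On the ordering of the two barriers, the blind forecast that the 2-furyl member would have the lower barrier holds: the barrier in electronic energy above the minimum at the reactant end of the path at ωB97M-V/def2-TZVP//B3LYP-D3(BJ)/def2-SVP in the gas phase for the 2-furyl member, 29.6 kcal/mol, is lower than that for the benzyl member, 32.4 kcal/mol. The blind forecast of 4.0 kcal/mol for the gap by which the 2-furyl member would lie below the other, both barriers taken in electronic energy above the minimum at the reactant end of the path at ωB97M-V/def2-TZVP//B3LYP-D3(BJ)/def2-SVP in the gas phase, came out 1.2 kcal/mol too large, which counts as a hit. Swapping the group on C5 comes to this: the barrier in electronic energy above the minimum at the reactant end of the path at ωB97M-V/def2-TZVP//B3LYP-D3(BJ)/def2-SVP in the gas phase of the benzyl member lies 2.8 kcal/mol above that of the 2-furyl member.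

Now the two transition states, starting with the bond that breaks, C2-C5, and its carbonyl end, C2. The bond orders are of Wiberg's kind, in the IAO basis and the charges are IAO charges, at B3LYP-D3(BJ)/def2-SVP. The two members are about the same in the C2-C5 distance and the charge on C2, all at the transition state.

Next comes C5, the atom carrying the varied group. The charge on C5 at the transition state of the benzyl member, -0.22 e, is more positive than that at the transition state of the 2-furyl member, -0.25 e.

Where each transition state stands along the path: the transition state of the 2-furyl member is late, and the transition state of the benzyl member is central. Where the step ends: the reaction energy in electronic energy between the minima at the two ends of the path at ωB97M-V/def2-TZVP//B3LYP-D3(BJ)/def2-SVP in the gas phase for the 2-furyl member, -1.3 kcal/mol, is lower than that for the benzyl member, 2.5 kcal/mol.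

Last, the barriers from the method that made the geometries. The 2-furyl member has a 25.6 kcal/mol barrier in electronic energy above the minimum at the reactant end of the path at B3LYP-D3(BJ)/def2-SVP in the gas phase for the 2-furyl member. The benzyl member shows a 29.6 kcal/mol barrier in electronic energy above the minimum at the reactant end of the path at B3LYP-D3(BJ)/def2-SVP in the gas phase for the benzyl member.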